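The bonds that have to be made and broken are read from the atom labels of the reaction as drawn: `C[S@@:7](=[O:6])[CH2:9][CH2:2]c1cccc(C#N)c1>>C[S:7][OH:6].N#Cc1cccc([CH:2]=[CH2:9])c1`. As drawn, from left to right, this step is a sulfoxide syn elimination.

Which bonds change? H2-O6 forms, and H2-C2 and C9-S7 break: one bond made, two broken. C2-C9 rises to a double bond, and S7-O6 drops to a single bond.

What is the reactant? It is a single molecule, and it carries every reacting atom. Its sulfur, S7, bears three groups as drawn: a methyl group, the oxygen O6 through a double bond, and the methylene carbon C9. S7 is drawn with a defined configuration. A chain of two carbons, C9 and then C2, links S7 to a ring.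

What sits at the reacting carbons? C9 bears two hydrogens, S7 and C2. C2 bears two hydrogens, one of them H2, along with C9 and a six-membered benzene ring. That ring carries a cyano group in the meta position to C2. The cyano group and the methyl group on sulfur keep all their bonds as drawn.

How are the hydrogen and the oxygen linked in the reactant? Along the bonds, the path from H2 to O6 runs through C2, C9 and S7.

What comes out? Two molecules. One is an alkene: C9 is now a terminal methylene, and C2 bears one hydrogen and the ring. In the other, S7 holds the methyl group and O6, and O6 bears the former H2.

Geometries from B3LYP-D3(BJ)/def2-SVP; on them electronic energies in the gas phase, barriers from the reactant at its lowest located minimum. +0.3 kcal/mol: by so much this step's barrier moves from B3LYP/def2-SVP, 22.8 kcal/mol, to B3LYP-D3(BJ)/def2-SVP, 23.1 kcal/mol. Over 35 steps of the class, computed alike, that change has a median of +0.7 kcal/mol; its middle eight tenths run from -0.3 kcal/mol to +1.2 kcal/mol: this step lies inside that span. Add the class's median to a barrier at B3LYP/def2-SVP: in eight of ten or more of these steps the sum lay within 1.0 kcal/mol of the barrier at B3LYP-D3(BJ)/def2-SVP; on a next step of the class allow for as much. For this step the sum is 23.5 kcal/mol and the barrier at B3LYP-D3(BJ)/def2-SVP 23.1 kcal/mol: 0.4 kcal/mol apart, within the allowance; taken as it is, the barrier at B3LYP/def2-SVP misses that at B3LYP-D3(BJ)/def2-SVP by 0.3 kcal/mol; this step is one of the 35 steps counted. On the same geometries the more reliable ωB97M-V/def2-TZVP gives this step a barrier of 33.8 kcal/mol.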